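`C[C@@:5]1(c2ccc([N+](=O)[O-])cc2)[CH:7]=[CH:6][CH2:9][S:8]1(=O)=O`

Look first at the neighbours of the sulfur atom, S8, in `C[C@@:5]1(c2ccc([N+](=O)[O-])cc2)[CH:7]=[CH:6][CH2:9][S:8]1(=O)=O`. S8 carries two oxygen atoms and is bonded to two carbon atoms, and these two carbons differ. C5 bears a methyl group and a para-nitrophenyl group, has no hydrogen, and is a stereocentre. C9 is a methylene with two hydrogens. What becomes of these atoms? Read the whole step as drawn: `C[C@@:5]1(c2ccc([N+](=O)[O-])cc2)[CH:7]=[CH:6][CH2:9][S:8]1(=O)=O>>C/[C:5](c1ccc([N+](=O)[O-])cc1)=[CH:7]/[CH:6]=[CH2:9].O=[S:8]=O`. The step drawn here, read from left to right, is a cheletropic loss of sulfur dioxide from a 3-sulfolene to a diene.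

Let us take the left side first, and I want you to trace the ring with your finger. It has five members, and they run C5, C7, C6, C9, S8 and back to C5. C7 and C6 carry one hydrogen each and share the double bond of the ring.

Which bonds go? C5-S8 breaks and C9-S8 breaks in the same step, so the sulfur leaves with both its oxygen atoms and the ring is open. Does any bond form between atoms that were apart? None does: the four carbons stay linked in the same sequence.

What changes along that chain, then? C5-C7 rises to a double bond, C6-C9 rises to a double bond, and C7-C6 drops to a single bond. In the open diene, C5 holds its methyl and para-nitrophenyl groups on a double bond and is a stereocentre no longer, and C9 is a terminal methylene. The nitro group and the methyl group take no part in the bond changes.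

The geometries come from B3LYP-D3(BJ)/def2-SVP; the barriers, electronic energies in the gas phase, count from the reactant at its lowest located minimum. +0.1 kcal/mol: by so much this step's barrier moves from B3LYP/def2-SVP, 18.3 kcal/mol, to B3LYP-D3(BJ)/def2-SVP, 18.4 kcal/mol. That move has a median of 0.0 kcal/mol in its class (477 steps computed alike) and runs from -1.0 kcal/mol to +1.1 kcal/mol in eight of ten: this step lies inside that span. Between B3LYP/def2-SVP and B3LYP-D3(BJ)/def2-SVP the class's median move is small, 0.0 kcal/mol: on a next step of this class computed alike it is the allowance that counts: 1.1 kcal/mol around the barrier at B3LYP/def2-SVP with the median added, as in eight of ten or more of these steps. Tried on this step: 18.3 kcal/mol expected, 18.4 kcal/mol found at B3LYP-D3(BJ)/def2-SVP: off by 0.1 kcal/mol, inside the allowance. On the same geometries the more reliable ωB97M-V/def2-TZVP gives this step a barrier of 32.4 kcal/mol.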